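How high is the barrier for this step, and how far does the number differ from one level of theory to another?

Let us start with the drawing, since everything else rests on it: `C/[CH:8]=[CH:10]\CC#N.N#Cc1cccc([C:4](=[O:7])[O:2][OH:3])c1>>C[C@H:8]1[C@@H:10](CC#N)[O:3]1.N#Cc1cccc([C:4]([OH:7])=[O:2])c1`. C8 and C10 are the two carbons of the double bond. C8 carries a methyl group, and C10 carries a cyanomethyl group. In the other molecule, O3 carries H3 and is bonded to O2. O2 sits on C4, and C4 also bears the doubly bonded O7 and a benzene ring with a cyano group on it.

Now read across the arrow. O3 ends up bonded to both C8 and C10, so a three-membered ring closes, and H3 ends up on O7. Thus C8-O3, C10-O3 and H3-O7 form, while O3-H3 and O3-O2 break. As drawn, C8-C10 drops to a single bond, C4-O7 drops to a single bond, and O2-C4 rises to a double bond.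

As drawn, from left to right, this step is an epoxidation of an alkene by a peracid (the Prilezhaev reaction).

The saddle point and the minima on both sides of it were optimised at B3LYP-D3(BJ)/def2-SVP. Every other level in this answer is a single point on those geometries. That leaves three open questions. How high is the barrier at the geometry's own level? What does each other level give for the same structures? And how large is the difference in each case?

To begin, the level here is B3LYP-D3(BJ)/def2-SVP in the gas phase and the kind of energy electronic energy, save where another is named; a barrier is measured from the separated molecules. For the step drawn above, the calculation arrives at a 9.5 kcal/mol barrier above the separated molecules, in electronic energy at B3LYP-D3(BJ)/def2-SVP in the gas phase.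

Now for the other levels, taken one name at a time. The first single point yields a 13.7 kcal/mol barrier above the separated molecules, in electronic energy at B3LYP/def2-SVP//B3LYP-D3(BJ)/def2-SVP in the gas phase. Next in line stands a 13.0 kcal/mol barrier above the separated molecules, in electronic energy at PBE0-D3(BJ)/def2-SVP//B3LYP-D3(BJ)/def2-SVP in the gas phase. The third single point brings a 19.1 kcal/mol barrier above the separated molecules, in electronic energy at ωB97X-D/def2-SVP//B3LYP-D3(BJ)/def2-SVP in the gas phase.

The two sides of the arrow can be compared in the same way, with the epoxide and the acid on one side and the starting pair on the other. The step has a reaction energy of -51.8 kcal/mol between the separate, relaxed molecules of the two sides, in electronic energy at B3LYP-D3(BJ)/def2-SVP in the gas phase. The first single point yields a reaction energy of -51.7 kcal/mol between the separate, relaxed molecules of the two sides, in electronic energy at B3LYP/def2-SVP//B3LYP-D3(BJ)/def2-SVP in the gas phase. The second brings a reaction energy of -56.9 kcal/mol between the separate, relaxed molecules of the two sides, in electronic energy at PBE0-D3(BJ)/def2-SVP//B3LYP-D3(BJ)/def2-SVP in the gas phase. The third gives a reaction energy of -57.5 kcal/mol between the separate, relaxed molecules of the two sides, in electronic energy at ωB97X-D/def2-SVP//B3LYP-D3(BJ)/def2-SVP in the gas phase.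

That leaves the difference in the barrier, level by level. Taking the levels in the same order, from B3LYP-D3(BJ)/def2-SVP to B3LYP/def2-SVP//B3LYP-D3(BJ)/def2-SVP the barrier, counted from the separated molecules, rises by 4.2 kcal/mol; both barriers are in electronic energy in the gas phase. For the second single point, from B3LYP-D3(BJ)/def2-SVP to PBE0-D3(BJ)/def2-SVP//B3LYP-D3(BJ)/def2-SVP the barrier, counted from the separated molecules, rises by 3.5 kcal/mol; both barriers are in electronic energy in the gas phase. And for the third, from B3LYP-D3(BJ)/def2-SVP to ωB97X-D/def2-SVP//B3LYP-D3(BJ)/def2-SVP the barrier, counted from the separated molecules, rises by 9.6 kcal/mol; both barriers are in electronic energy in the gas phase.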